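The first thought on seeing `CC(=O)NCC[N:3](CCC[CH2:5][Br:7])[C@@]1(c2ccccc2)c2ccccc2C(=O)N1Cc1ccccc1>>CC(=O)NCC[N+:3]1([C@@]2(c3ccccc3)c3ccccc3C(=O)N2Cc2ccccc2)CCC[CH2:5]1.[Br-:7]` goes to charge. As drawn, the step is a ring closure in which an amine displaces bromide from its own chain. In the reactant, N3 carries three groups: a four-carbon chain whose terminal carbon C5 bears Br7, an ethyl arm with an acetamide group at its far side, and a ring carbon that bears a phenyl group. N3-C5 forms and C5-Br7 breaks. The product holds a five-membered ring around a positive nitrogen, with bromide as the separate anion.

The forecaster reasoned that neutral groups give a cation and an anion here, and that only the molecule itself could stabilise those ions. That should raise the barrier and stretch C5-Br7 substantially. The forecaster judged N3 a poor nucleophile. It expected the electron-withdrawing neighbours of the aminal carbon to reduce the availability of the lone pair on N3. Closing a five-membered ring should help, although the tether should pull the approach of N3 to C5 off a straight line. The forecaster pictured the acetamidoethyl arm placing its amide hydrogen near the departing bromide. The aromatic rings might help carry the charge as well. Such internal help should lower the barrier noticeably. The forecaster assumed a reasonably compact reactant. The forecaster judged N3-C5 fairly advanced at the transition state. Stabilisation of the bromide should keep that bond slightly long. The forecaster concluded with one figure for the barrier and one length for each changing bond.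

The source of geometries and energies is the neural network potential OrbMol v2. The measure is electronic energy in the gas phase, the zero the minimum at the reactant end of the path, where nothing else is named.

Now the height of the climb. The calculation gives a barrier of 34.2 kcal/mol. The blind forecast of 25.0 kcal/mol for the barrier turned out 9.2 kcal/mol too low. Next comes a 9.8 kcal/mol reaction energy, between the minima at the two ends of the path, where the products lie together as an ion pair. Only one starting conformer was followed.

On the two changing bonds, bond orders are Wiberg's, from GFN2-xTB. The saddle point carries an N3-C5 bond order of 0.35 at the transition state and a C5-Br7 bond order of 0.52.

Take the bond to bromine. The reactant has C5-Br7 at 1.96 Å at the reactant end of the path, and the optimised saddle point has C5-Br7 at 2.54 Å at the transition state. The forecast of 2.55 Å for C5-Br7 turned out 0.01 Å too long.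

The bond that closes the ring remains. The product shows N3-C5 at 1.53 Å at the product end of the path, and the saddle point shows N3-C5 at 2.03 Å at the transition state. The forecast of 2.05 Å for N3-C5 turned out 0.02 Å too long. The potential was trained to reproduce ωB97M-V/def2-TZVPD results. The reaction energy is uphill only because nothing solvates the ions in the gas phase: in a polar solvent such a ring closure runs downhill, to the ammonium salt.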